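Two bonds have to be made in `Cl/[CH:2]=[CH:9]\[CH:1]=[CH2:8].FC[CH:3]=[O:5]>>FC[C@@H:3]1[C@@H:2](Cl)[CH:9]=[CH:1][CH2:8][O:5]1`: C2-C3 forms and C8-O5 forms. The bonds that give way are drawn double: C3-O5 drops to a single bond, C2-C9 drops to a single bond and C1-C8 drops to a single bond, while C9-C1 rises to a double bond. The diene `[CH2:8]=[CH:1]/[CH:9]=[CH:2]\Cl` supplies C2, C9, C1 and C8, with chlorine on C2; the partner `[O:5]=[CH:3]CF` supplies C3 and O5, with the fluoromethyl group on C3. The product `FC[C@H:3]1[O:5][CH2:8][CH:1]=[CH:9][C@@H:2]1Cl` is a six-membered ring of O5, C3, C2, C9, C1 and C8. As drawn, from left to right, this step is a hetero-Diels-Alder reaction of a diene with a heterodienophile. The saddle point and the minima on both sides were optimised at B3LYP-D3(BJ)/def2-SVP in gas phase; at the saddle point the reacting atoms form a ring of six atoms, and the transition state is endo. Every other level in this account is a single point on those structures. How high is the barrier to making C2-C3 and C8-O5 at the level of the optimisation? What does each other level give for the same saddle point?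

For all that comes, here the level is B3LYP-D3(BJ)/def2-SVP in the gas phase, energies are told in electronic energy and a barrier is measured from the separated molecules, save where something else is named. The calculation gives a barrier of 21.3 kcal/mol at B3LYP-D3(BJ)/def2-SVP in the gas phase, in electronic energy, above the separated molecules. A first single point on these structures yields a barrier of 21.2 kcal/mol at B3LYP-D3(BJ)/6-31G(d)//B3LYP-D3(BJ)/def2-SVP in the gas phase, in electronic energy, above the separated molecules. A second single point on the same structures brings a barrier of 26.2 kcal/mol at B3LYP-D3(BJ)/def2-TZVP//B3LYP-D3(BJ)/def2-SVP in the gas phase, in electronic energy, above the separated molecules. The series continues with a barrier of 23.7 kcal/mol at PBE0-D3(BJ)/def2-TZVP//B3LYP-D3(BJ)/def2-SVP in the gas phase, in electronic energy, above the separated molecules. Then comes a barrier of 23.5 kcal/mol at M06-2X/6-31G(d)//B3LYP-D3(BJ)/def2-SVP in the gas phase, in electronic energy, above the separated molecules. The last single point of the series yields a barrier of 25.7 kcal/mol at M06-2X/6-311+G(d,p)//B3LYP-D3(BJ)/def2-SVP in the gas phase, in electronic energy, above the separated molecules.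

And the energy of the whole step, from the two molecules to the six-membered ring? Taking the levels in the same order, the optimised minima come out with a -28.7 kcal/mol reaction energy at B3LYP-D3(BJ)/def2-SVP in the gas phase, in electronic energy, between the separate, relaxed molecules of the two sides. The first single point returns a -28.9 kcal/mol reaction energy at B3LYP-D3(BJ)/6-31G(d)//B3LYP-D3(BJ)/def2-SVP in the gas phase, in electronic energy, between the separate, relaxed molecules of the two sides. The second returns a -22.1 kcal/mol reaction energy at B3LYP-D3(BJ)/def2-TZVP//B3LYP-D3(BJ)/def2-SVP in the gas phase, in electronic energy, between the separate, relaxed molecules of the two sides. The third brings a -31.6 kcal/mol reaction energy at PBE0-D3(BJ)/def2-TZVP//B3LYP-D3(BJ)/def2-SVP in the gas phase, in electronic energy, between the separate, relaxed molecules of the two sides. The fourth brings a -35.3 kcal/mol reaction energy at M06-2X/6-31G(d)//B3LYP-D3(BJ)/def2-SVP in the gas phase, in electronic energy, between the separate, relaxed molecules of the two sides. The series closes with a -31.5 kcal/mol reaction energy at M06-2X/6-311+G(d,p)//B3LYP-D3(BJ)/def2-SVP in the gas phase, in electronic energy, between the separate, relaxed molecules of the two sides.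

How far does each single point lie from the barrier of the optimisation level? Here the levels stand once more in the same order. For the first single point, from B3LYP-D3(BJ)/def2-SVP to B3LYP-D3(BJ)/6-31G(d)//B3LYP-D3(BJ)/def2-SVP the barrier, counted from the separated molecules, moves by 0.1 kcal/mol: the two values count as about the same; both barriers are in electronic energy in the gas phase. For the second, from B3LYP-D3(BJ)/def2-SVP to B3LYP-D3(BJ)/def2-TZVP//B3LYP-D3(BJ)/def2-SVP the barrier, counted from the separated molecules, rises by 4.9 kcal/mol; both barriers are in electronic energy in the gas phase. For the third, from B3LYP-D3(BJ)/def2-SVP to PBE0-D3(BJ)/def2-TZVP//B3LYP-D3(BJ)/def2-SVP the barrier, counted from the separated molecules, rises by 2.4 kcal/mol; both barriers are in electronic energy in the gas phase. For the fourth, from B3LYP-D3(BJ)/def2-SVP to M06-2X/6-31G(d)//B3LYP-D3(BJ)/def2-SVP the barrier, counted from the separated molecules, rises by 2.2 kcal/mol; both barriers are in electronic energy in the gas phase. For the last, from B3LYP-D3(BJ)/def2-SVP to M06-2X/6-311+G(d,p)//B3LYP-D3(BJ)/def2-SVP the barrier, counted from the separated molecules, rises by 4.4 kcal/mol; both barriers are in electronic energy in the gas phase.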